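`[NH2:6][CH2:1][CH:3]=[O:5]>>[H]/[N:6]=[CH:1]/[CH2:3][OH:5]` The reactant as drawn is an aldehyde whose neighbouring methylene carbon bears a primary amino group; the product is an imine next to a hydroxymethyl group. Two hydrogen atoms change places: C3-H1 and O5-H6 form, C1-H1 and N6-H6 break. The reacting atoms form a ring of six atoms at the transition state.

Bond by bond, the Wiberg order (IAO basis, at B3LYP-D3(BJ)/def2-SVP) at the reactant end of the path, then at the transition state, then at the product end: C3-H1 0.01, 0.59, 0.92; O5-H6 0.02, 0.07, 0.80; C1-H1 0.91, 0.24, 0.01; N6-H6 0.91, 0.81, 0.07; C1-N6 1.05, 1.46, 1.96; C3-O5 1.92, 1.40, 1.02.

H1 starts on the methylene carbon and ends on the former carbonyl carbon, while H6 starts on the amino nitrogen and ends on the oxygen. In the computed bond orders, among the bonds that form or break the one furthest along at the transition state is C1-H1, which breaks, at 74% of its change in bond order; the one least far along is O5-H6, which forms, at 7%. A synchronicity of 1 would mean that the bonds that form or break (C3-H1, O5-H6, C1-H1 and N6-H6) have all gone through the same share of their change in bond order at the transition state; it is 0.49, and the bonds that only change their order are not counted in it.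

Again reactant end, transition state, product end of the path: the named atoms' IAO charges, at B3LYP-D3(BJ)/def2-SVP, in e: H1 0.12, 0.09, 0.13; C1 -0.17, 0.02, 0.04; N6 -0.55, -0.38, -0.42; H6 0.24, 0.29, 0.34; O5 -0.38, -0.62, -0.54; C3 0.27, 0.08, -0.04.

O5 is the carbonyl oxygen of the aldehyde, bonded to C3 alone in the reactant, and it becomes the hydroxyl oxygen of the product. In the calculation, on the way to the transition state O5 has become more negative by 0.24 e: the largest such shift among the named atoms. C1 is the methylene carbon between the amino nitrogen and the aldehyde carbon, and it becomes the imine carbon of the product. By the computed charges, the largest shift toward positive charge among the named atoms on the way to the transition state is C1's: 0.19 e. The Wiberg orders of an atom's own changing bonds, summed at the reactant end of the path, then at the transition state, then at the product end: O5 (O5-H6 and C3-O5): 1.94, 1.47, 1.82, with its lowest value at the transition state; C1 (C1-H1 and C1-N6): 1.96, 1.70, 1.97, with its lowest value at the transition state.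

For this double transfer of hydrogen within the amino aldehyde, the calculation gives a barrier in electronic energy above the minimum at the reactant end of the path at ωB97M-V/def2-TZVP//B3LYP-D3(BJ)/def2-SVP in the gas phase that comes to 41.6 kcal/mol.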